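As drawn, `[H]/[N:5]=[NH+:2]/[C-:9](C)C` carries two methyl groups on C9, which bears a formal negative charge. Its neighbour N2 bears a hydrogen and a formal positive charge, and N2 is joined to N5, which holds one hydrogen. In `N#[C:1][CH3:7]`, C1 sits between the methyl carbon C7 and the nitrile nitrogen.

What has to change to reach `C[C:9](C)([NH:2][NH:5][C:1]#N)[CH3:7]`? The methyl carbon leaves the cyano carbon: C7-C1 breaks. The bond C9-C7 forms, and so C9 ends with three methyl groups. The bond N5-C1 forms, which places the cyano group on the outer nitrogen. The triple bond to the nitrile nitrogen is drawn the same on both sides.

At which level were the geometries found? The saddle point and the minima on both sides were optimised at B3LYP-D3(BJ)/def2-SVP in the gas phase, and every other level named below is a single point on those structures.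

How are the energies counted? The convention is this: unless something else is named, an energy here is an electronic energy at B3LYP-D3(BJ)/def2-SVP in the gas phase, and a barrier is counted from the separated molecules.

What does the dispersion term do to the height of this saddle point? According to the calculation, at B3LYP-D3(BJ)/def2-SVP, in electronic energy, the D3(BJ) dispersion term lowers the barrier, counted from the separated molecules, by 6.9 kcal/mol.

What does going to the third level from the geometry's own level do? Here, set against B3LYP-D3(BJ)/def2-SVP, M06-2X/def2-TZVP//B3LYP-D3(BJ)/def2-SVP raises the barrier, counted from the separated molecules, by 7.0 kcal/mol, both in electronic energy in the gas phase.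

How high, then, is the barrier itself at each of the three levels? In the calculation, with the saddle point and the minima on both sides kept as optimised at B3LYP-D3(BJ)/def2-SVP, the barrier in electronic energy above the separated molecules in the gas phase comes to 51.6 kcal/mol at B3LYP-D3(BJ)/def2-SVP, 58.5 kcal/mol at B3LYP/def2-SVP and 58.6 kcal/mol at M06-2X/def2-TZVP.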